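Note to self: start with what hangs on the reacting atoms, read straight off the drawing: `C[C:8](=O)[N:9](C)/[C:2](C)=[N:6]/c1ccc([N+](=O)[O-])cc1>>C[C:8](=O)[N:6](c1ccc([N+](=O)[O-])cc1)/[C:2](C)=[N:9]/C`. The step drawn here, read from left to right, is a 1,3-shift of an acyl group between the two nitrogens of an amidine.

The left side is one neutral molecule with an open-chain amidine unit. C2 is the carbon between the two nitrogens and carries a methyl group; it has a double bond to N6 and a single bond to N9. N6 carries a phenyl ring, six-membered as drawn, with a nitro group para to the ring carbon bonded to N6. That nitro group is the one place in the drawing with formal charges, plus on its nitrogen and minus on one oxygen, and they cancel. N9 has three single bonds: to C2, to a methyl group and to the acyl carbon C8. C8 has a methyl group of its own and a double bond to oxygen, so the group that shifts is an acetyl group. Neither nitrogen bears a hydrogen, so there is a heavy-atom bond count to keep here and no proton to track.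

Now the changes, all in the same step. The C8-N9 bond breaks and the C8-N6 bond forms, so C8 trades one nitrogen for the other. The N9-C2 bond rises to a double bond, and the C2-N6 bond drops to a single bond. In the product N6 has three single bonds, to the ring, to C2 and to C8, and N9 has its methyl group and its double bond to C2.

Gas phase, electronic energies, barriers from the reactant at its lowest located minimum; the geometries come from B3LYP-D3(BJ)/def2-SVP. From B3LYP-D3(BJ)/def2-SVP to ωB97M-V/def2-TZVP this step's barrier goes from 30.3 kcal/mol to 31.8 kcal/mol: by +1.5 kcal/mol. Of its class 51 steps are computed alike: for them that move has a median of +1.4 kcal/mol, and eight of ten lie between +0.8 kcal/mol and +2.0 kcal/mol: this step lies inside that span. For a next step of this class computed alike: add the class's median to the barrier at B3LYP-D3(BJ)/def2-SVP and allow for 0.6 kcal/mol: in eight of ten or more of these steps the sum lay that near the barrier at ωB97M-V/def2-TZVP. For this step the sum is 31.7 kcal/mol and the barrier at ωB97M-V/def2-TZVP 31.8 kcal/mol: 0.1 kcal/mol apart, within the allowance; without the median added the miss is 1.5 kcal/mol; this step is itself among the 51 steps counted.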